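Start from the drawing: `O=c1o[cH:8][cH:2][cH:9][cH:3]1.C[C:5](Cl)=[CH2:7]>>C[C@:5]1(Cl)[C@@H:8]2OC(=O)[C@@H:3]([CH:9]=[CH:2]2)[CH2:7]1`. In the ring, C8 carries the ring oxygen and C3 is bonded to the carbonyl carbon, with C2 and C9 between them. On the alkene, C5 bears a chlorine and a methyl group, while C7 is a bare methylene end.

As drawn, from left to right, this step is a Diels-Alder reaction of a 2-pyrone with an alkene.

Two bonds form, C3-C7 and C8-C5. C7-C5 drops to a single bond, C9-C2 rises to a double bond, and C3-C9 and C2-C8 drop to single bonds.

What should the climb cost? The forecaster reasoned that the ring was an electron-poor diene that would react sluggishly. It thought the ring would have to give up its delocalised stabilisation, and it expected that to raise the barrier. The forecaster judged the polarisation of the alkene to be weak, so it expected the electronic activation to be small. For the overall energy, the forecaster reasoned that trading two pi bonds for two sigma bonds should release a lot of energy. It reasoned that the ring would lose its delocalisation on becoming a bridged bicyclic system, and it expected that to reduce the net gain.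

Now for the height. Here the level is ωB97M-V/def2-TZVP//B3LYP-D3(BJ)/def2-SVP in the gas phase, energies are told in electronic energy and a barrier is measured from the separated molecules, save where something else is named. The calculation gives a barrier of 23.4 kcal/mol above the separated molecules, in electronic energy at ωB97M-V/def2-TZVP//B3LYP-D3(BJ)/def2-SVP in the gas phase. As for this height, the blind forecast of 25.0 kcal/mol for the barrier in electronic energy above the separated molecules at ωB97M-V/def2-TZVP//B3LYP-D3(BJ)/def2-SVP in the gas phase proved 1.6 kcal/mol too high, which counts as a hit.

The same saddle point carries other numbers, so go up the ladder of energy kinds. Next along the ladder stands a barrier of 24.9 kcal/mol above the separated molecules, in electronic energy with zero-point energy at ωB97M-V/def2-TZVP//B3LYP-D3(BJ)/def2-SVP in the gas phase. Then comes a barrier of 24.2 kcal/mol above the separated molecules, in enthalpy at ωB97M-V/def2-TZVP//B3LYP-D3(BJ)/def2-SVP in the gas phase. The free energies open with a barrier of 38.4 kcal/mol above the separated molecules, in free energy (harmonic, 1 atm) at ωB97M-V/def2-TZVP//B3LYP-D3(BJ)/def2-SVP in the gas phase. Switching the treatment of the low modes brings a barrier of 38.6 kcal/mol above the separated molecules, in free energy (low modes after Grimme, 1 atm) at ωB97M-V/def2-TZVP//B3LYP-D3(BJ)/def2-SVP in the gas phase.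

Note to self: the standard state is the reference pressure or concentration at which a species' free energy is quoted, and for a dissolved species it is a fixed concentration. With that state the low-mode count arrives at a barrier of 36.7 kcal/mol above the separated molecules, in free energy (low modes after Grimme, 1 M) at ωB97M-V/def2-TZVP//B3LYP-D3(BJ)/def2-SVP in the gas phase. The harmonic count arrives at a barrier of 36.5 kcal/mol above the separated molecules, in free energy (harmonic, 1 M) at ωB97M-V/def2-TZVP//B3LYP-D3(BJ)/def2-SVP in the gas phase.

Next question: where does the count start? It can also start from the complex of the two partners. From there the calculation has a barrier of 29.3 kcal/mol above the complex of the two partners, in electronic energy at ωB97M-V/def2-TZVP//B3LYP-D3(BJ)/def2-SVP in the gas phase. The same start gives a barrier of 32.0 kcal/mol above the complex of the two partners, in free energy (low modes after Grimme, 1 M) at ωB97M-V/def2-TZVP//B3LYP-D3(BJ)/def2-SVP in the gas phase. Counted from the complex of the two partners the barrier in electronic energy at B3LYP-D3(BJ)/def2-SVP in the gas phase is 7.8 kcal/mol higher than counted from the separated molecules. One caution: in a basis of this size each partner borrows the other's basis functions once the two are close, which lowers the complex and the transition state by a few kcal/mol against the separated molecules (basis-set superposition).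

Last, where the step leads. The path has a reaction energy of -17.6 kcal/mol between the minima at the two ends of the path, in electronic energy at B3LYP-D3(BJ)/def2-SVP in the gas phase. It also has a reaction energy of -24.1 kcal/mol between the minima at the two ends of the path, in electronic energy at ωB97M-V/def2-TZVP//B3LYP-D3(BJ)/def2-SVP in the gas phase. The step has a reaction energy of -29.9 kcal/mol between the separate, relaxed molecules of the two sides, in electronic energy at ωB97M-V/def2-TZVP//B3LYP-D3(BJ)/def2-SVP in the gas phase. The blind forecast of -15.0 kcal/mol for the reaction energy in electronic energy between the separate, relaxed molecules of the two sides at ωB97M-V/def2-TZVP//B3LYP-D3(BJ)/def2-SVP in the gas phase proved 14.9 kcal/mol too high.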